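`C1CC1[C:3]#[N+:4][O-:8].CC[C:5]#[C:7]C`

When the group on C3 is swapped for another one, what else changes along with the barrier of this ring closure?

A good place to begin is the drawing of one member, the cyclopropyl one: `C1CC1[C:3]#[N+:4][O-:8].CC[C:5]#[C:7]C>>CC[c:5]1[o:8][n:4][c:3](C2CC2)[c:7]1C`. Look at the atoms that react. C3 carries the cyclopropyl ring and is bonded to N4, and N4 is bonded to O8. In the other partner, `C[C:7]#[C:5]CC`, a triple bond joins C5 and C7, with an ethyl group on C5 and a methyl group on C7. That alkyne is the same in all six members. In each of them two bonds form, C3-C7 and O8-C5, and the reacting atoms make a ring of five atoms at the transition state. The product of this member is `CCc1onc(C2CC2)c1C`.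

So the only difference lies on C3, and C3 is itself a reacting atom. The members sort into groups as drawn. The methyl member, `C[C:3]#[N+:4][O-:8]`, and the ethyl member, `CC[C:3]#[N+:4][O-:8]`, join C3 to a carbon with single bonds alone, as the cyclopropyl member does. The vinyl member, `C=C[C:3]#[N+:4][O-:8]`, joins C3 to a carbon that carries a double bond. The bromo member, `[O-:8][N+:4]#[C:3]Br`, joins C3 to a bromine atom, and the hydrogen member, `C#[N+][O-]`, has just a hydrogen there.

That leaves some open questions. How high is each barrier? Does the reaction energy change along with it, or a distance at the transition state, or a charge? Let us take them one at a time.

Here is the footing for the energies: energies are given in electronic energy at ωB97M-V/def2-TZVP//B3LYP-D3(BJ)/def2-SVP in the gas phase and a barrier is counted from the separated molecules, unless something else is named. Put the cyclopropyl and ethyl members side by side, and the barrier in electronic energy above the separated molecules at ωB97M-V/def2-TZVP//B3LYP-D3(BJ)/def2-SVP in the gas phase for the cyclopropyl member, 16.1 kcal/mol, and that for the ethyl member, 17.1 kcal/mol, are about the same. Now the next pair: the barrier in electronic energy above the separated molecules at ωB97M-V/def2-TZVP//B3LYP-D3(BJ)/def2-SVP in the gas phase for the hydrogen member, 17.7 kcal/mol, and that for the methyl member, 17.5 kcal/mol, are about the same. The last pair is the vinyl and bromo members: the barrier in electronic energy above the separated molecules at ωB97M-V/def2-TZVP//B3LYP-D3(BJ)/def2-SVP in the gas phase for the vinyl member, 17.9 kcal/mol, is higher than that for the bromo member, 13.2 kcal/mol. Across all six members, the calculation spans a range of 4.7 kcal/mol between the lowest and the highest value of the barrier in electronic energy above the separated molecules at ωB97M-V/def2-TZVP//B3LYP-D3(BJ)/def2-SVP in the gas phase in the series.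

Now the reaction energies, for the same six members. Listed together, in rising order of the reaction energy in electronic energy between the separate, relaxed molecules of the two sides at ωB97M-V/def2-TZVP//B3LYP-D3(BJ)/def2-SVP in the gas phase: the bromo member, -92.4 kcal/mol; the cyclopropyl member, -83.5 kcal/mol, and the hydrogen member, -83.2 kcal/mol, and the vinyl member, -83.1 kcal/mol, and the methyl member, -82.8 kcal/mol, and the ethyl member, -82.7 kcal/mol, about the same.

Before we turn to the transition state, a note on terms: charges are IAO charges and bond orders are Wiberg bond orders in the IAO basis, at B3LYP-D3(BJ)/def2-SVP. Where on the path does the transition state stand? The transition state is early in all six members.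

Next comes the new bond at C3, the atom that carries the varied group. What distance separates C3 from C7 at the transition state? In rising order of the length of C3-C7 at the transition state: the hydrogen member, 2.20 Å; the ethyl member, 2.24 Å, and the cyclopropyl member, 2.25 Å, and the methyl member, 2.25 Å, and the vinyl member, 2.26 Å, about the same; the bromo member, 2.31 Å.

Does this distance go along with the barrier here?

Among the six members, in every pair that differs in both, the lower barrier in electronic energy above the separated molecules at ωB97M-V/def2-TZVP//B3LYP-D3(BJ)/def2-SVP in the gas phase goes with the longer C3-C7 distance at the transition state; in two further pairs the barrier differs though that distance does not.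

The second new bond is O8-C5. In rising order of the length of O8-C5 at the transition state: the methyl member, 2.34 Å, and the vinyl member, 2.34 Å, and the cyclopropyl member, 2.35 Å, and the ethyl member, 2.35 Å, about the same; the bromo member, 2.41 Å, and the hydrogen member, 2.44 Å, about the same.

Which of the two new bonds has come further in the methyl, bromo and ethyl members? C3-C7 and O8-C5 are about equally far along at the transition state of the methyl member. Likewise, C3-C7 and O8-C5 are about equally far along at the transition state of the bromo member. And at the transition state of the ethyl member, C3-C7 and O8-C5 are about equally far along.

One quantity remains, on the atom that bears the varied group: what charge does C3 hold at the transition state? In rising order of the charge on C3 at the transition state: the hydrogen member, -0.15 e, and the bromo member, -0.13 e, about the same; the cyclopropyl member, 0.02 e, and the ethyl member, 0.03 e, and the methyl member, 0.03 e, and the vinyl member, 0.03 e, about the same.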